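What exactly is meant by "the barrier" of this step, when several different numbers can be quoted for it?

Let us begin with the structures, because everything else hangs on them. The step as drawn is `CC[C:2](=[O:8])[CH:3]=[C:4]=[O:6].CO[C:1]#[CH:9]>>CC[c:2]1[o:8][cH:9][c:1](OC)[c:4](=[O:6])[cH:3]1`. As drawn, from left to right, this step is a [4+2] cycloaddition of an alpha-oxoketene with an alkyne to a 4H-pyran-4-one. In the first molecule, the carbonyl carbon C2 carries an ethyl group and the oxygen O8. It is joined through C3, which bears one hydrogen, to C4, the ketene carbon that holds O6. In the second molecule, C1 carries a methoxy group, and C9, the other end of the triple bond, carries one hydrogen. Two bonds form, O8-C9 and C4-C1, so the methoxy group ends up on the ring carbon next to C4, and the ethyl group stays on C2, beside the ring oxygen O8.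

Now your question splits into three. How high is the saddle point between these two ends? From which point is that height counted? And how far does the number move when the energy comes from another method on the same structures?

Let us fix the terms: barriers are counted from the separated molecules; unless something else is named they are given in electronic energy, in the gas phase, at ωB97M-V/def2-TZVP//B3LYP-D3(BJ)/def2-SVP. In the calculation, this step has a barrier in electronic energy above the separated molecules at ωB97M-V/def2-TZVP//B3LYP-D3(BJ)/def2-SVP in the gas phase that comes to 26.3 kcal/mol.

The separated molecules are one possible zero. The two partners also form a complex at the reactant end of the path, and that minimum is a starting point of its own. Counted from there, the same saddle point has a barrier in electronic energy above the complex of the two partners at ωB97M-V/def2-TZVP//B3LYP-D3(BJ)/def2-SVP in the gas phase that comes to 29.6 kcal/mol.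

How far apart do the two zeros lie at the level of the geometries? Counted from the complex of the two partners the barrier in electronic energy at B3LYP-D3(BJ)/def2-SVP in the gas phase is 5.1 kcal/mol higher than counted from the separated molecules. Keep basis-set superposition in mind: with a double-zeta basis, partners that sit close use each other's basis functions, so the complex and the saddle point both come out a few kcal/mol too low relative to the separated molecules.

Now keep every structure as it stands and change the method alone.

Side by side, the barrier in electronic energy above the separated molecules in the gas phase, always with the saddle point and the minima on both sides as optimised at B3LYP-D3(BJ)/def2-SVP, comes to 17.8 kcal/mol at B3LYP-D3(BJ)/def2-SVP, 21.7 kcal/mol at B3LYP/6-31G(d), 21.9 kcal/mol at B3LYP-D3(BJ)/def2-TZVP, 17.9 kcal/mol at PBE0-D3(BJ)/def2-SVP and 26.3 kcal/mol at ωB97M-V/def2-TZVP.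

Three of these values can be read as a shift from the level of the geometries.

Going through them, set against B3LYP-D3(BJ)/def2-SVP, B3LYP/6-31G(d)//B3LYP-D3(BJ)/def2-SVP raises the barrier, counted from the separated molecules, by 3.9 kcal/mol, both in electronic energy in the gas phase.

Next, set against B3LYP-D3(BJ)/def2-SVP, B3LYP-D3(BJ)/def2-TZVP//B3LYP-D3(BJ)/def2-SVP raises the barrier, counted from the separated molecules, by 4.1 kcal/mol, both in electronic energy in the gas phase.

Then, set against B3LYP-D3(BJ)/def2-SVP, PBE0-D3(BJ)/def2-SVP//B3LYP-D3(BJ)/def2-SVP moves the barrier, counted from the separated molecules, by 0.1 kcal/mol, which counts as about the same, both in electronic energy in the gas phase.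

Where does the step lead? It leads to the ring `CCc1cc(=O)c(OC)co1`.

The path shows a -61.0 kcal/mol reaction energy in electronic energy between the minima at the two ends of the path at B3LYP-D3(BJ)/def2-SVP in the gas phase.

The step also has a -56.8 kcal/mol reaction energy in electronic energy between the minima at the two ends of the path at ωB97M-V/def2-TZVP//B3LYP-D3(BJ)/def2-SVP in the gas phase.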